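`Br[C:3]#[N+:8][O-:6].Cc1ccc(S(=O)(=O)[C:9]#[N:7])cc1`

Note to self, for later: the ring to watch has five atoms, C3, N8 and O6 from one partner and C9 and N7 from the other, and the step is `Br[C:3]#[N+:8][O-:6].Cc1ccc(S(=O)(=O)[C:9]#[N:7])cc1>>Cc1ccc(S(=O)(=O)[c:9]2[o:6][n:8][c:3](Br)[n:7]2)cc1`.

As drawn, from left to right, this step is a 1,3-dipolar cycloaddition of a nitrile oxide to a nitrile.

Read the structures slowly. One partner has bromine on C3, and C3 is bonded to N8, which carries the formal positive charge and bears O6 with the formal negative charge. In the other partner, C9 is triply bonded to N7 and singly bonded to the sulfur of a sulfonyl group, which also holds a methyl-substituted benzene ring. Two bonds form, C3-N7 and O6-C9. The product as drawn is a five-membered ring with bromine and the sulfonyl group on its two carbons.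

So there is one saddle point and several numbers for it. How high is it above the complex of the two partners? Where does it stand in each kind of energy? How far does it move when the functional or the basis set changes on the same geometries, and how far when a solvent model comes in? Where does the step end?

What follows is electronic energy at ωB97M-V/def2-TZVP on geometries from B3LYP-D3(BJ)/def2-SVP in the gas phase wherever nothing else is named, with each barrier counted from the complex of the two partners.

Start from the bare electronic energy: the saddle point has a barrier in electronic energy above the complex of the two partners at ωB97M-V/def2-TZVP//B3LYP-D3(BJ)/def2-SVP in the gas phase that comes to 15.8 kcal/mol. Zero-point energy is the next stop, with a barrier in electronic energy with zero-point energy above the complex of the two partners at ωB97M-V/def2-TZVP//B3LYP-D3(BJ)/def2-SVP in the gas phase that comes to 15.7 kcal/mol. Enthalpy brings a barrier in enthalpy above the complex of the two partners at ωB97M-V/def2-TZVP//B3LYP-D3(BJ)/def2-SVP in the gas phase that comes to 14.6 kcal/mol. Free energy with every mode treated as harmonic brings a barrier in free energy (harmonic, 1 atm) above the complex of the two partners at ωB97M-V/def2-TZVP//B3LYP-D3(BJ)/def2-SVP in the gas phase that comes to 17.9 kcal/mol.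

The standard state of a free energy names the pressure or the concentration to which every species is referred, a gas pressure for a gas and a molar concentration for a dissolved species. Switching it gives a barrier in free energy (harmonic, 1 M) above the complex of the two partners at ωB97M-V/def2-TZVP//B3LYP-D3(BJ)/def2-SVP in the gas phase that comes to 17.9 kcal/mol. Now the low modes get their own treatment, and the calculation places a barrier in free energy (low modes after Grimme, 1 atm) above the complex of the two partners at ωB97M-V/def2-TZVP//B3LYP-D3(BJ)/def2-SVP in the gas phase that comes to 17.0 kcal/mol. Switching the standard state again brings a barrier in free energy (low modes after Grimme, 1 M) above the complex of the two partners at ωB97M-V/def2-TZVP//B3LYP-D3(BJ)/def2-SVP in the gas phase that comes to 17.0 kcal/mol.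

Next, keep the geometries and swap the method. The barrier in electronic energy above the complex of the two partners in the gas phase, always with the saddle point and the minima on both sides as optimised at B3LYP-D3(BJ)/def2-SVP, comes to 14.4 kcal/mol at B3LYP-D3(BJ)/def2-SVP, 14.8 kcal/mol at B3LYP-D3(BJ)/def2-TZVP, 13.8 kcal/mol at PBE0-D3(BJ)/def2-SVP, 17.2 kcal/mol at ωB97X-D/def2-SVP and 15.8 kcal/mol at ωB97M-V/def2-TZVP. Now each one against the geometry's own level. To begin, going from B3LYP-D3(BJ)/def2-SVP to B3LYP-D3(BJ)/def2-TZVP//B3LYP-D3(BJ)/def2-SVP, in electronic energy in the gas phase, moves the barrier, counted from the complex of the two partners, by 0.4 kcal/mol, which counts as about the same. Then, going from B3LYP-D3(BJ)/def2-SVP to PBE0-D3(BJ)/def2-SVP//B3LYP-D3(BJ)/def2-SVP, in electronic energy in the gas phase, moves the barrier, counted from the complex of the two partners, by 0.6 kcal/mol, which counts as about the same. Finally, going from B3LYP-D3(BJ)/def2-SVP to ωB97X-D/def2-SVP//B3LYP-D3(BJ)/def2-SVP, in electronic energy in the gas phase, raises the barrier, counted from the complex of the two partners, by 2.8 kcal/mol.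

Solvent models come last, one at a time. To begin, going from the gas phase to a conductor-like polarizable continuum model of acetonitrile at B3LYP-D3(BJ)/def2-SVP, in electronic energy, moves the barrier, counted from the complex of the two partners, by 0.2 kcal/mol, which counts as about the same. Then, going from the gas phase to the SMD (solvation model based on density) continuum model of acetonitrile at B3LYP-D3(BJ)/def2-SVP, in electronic energy, moves the barrier, counted from the complex of the two partners, by 1.0 kcal/mol, which counts as about the same. Next, going from the gas phase to a conductor-like polarizable continuum model of toluene at B3LYP-D3(BJ)/def2-SVP, in electronic energy, moves the barrier, counted from the complex of the two partners, by 0.1 kcal/mol, which counts as about the same. Finally, going from the gas phase to the SMD (solvation model based on density) continuum model of toluene at B3LYP-D3(BJ)/def2-SVP, in electronic energy, moves the barrier, counted from the complex of the two partners, by 0.6 kcal/mol, which counts as about the same.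

The step ends with a -52.8 kcal/mol reaction energy in electronic energy between the minima at the two ends of the path at B3LYP-D3(BJ)/def2-SVP in the gas phase. The calculation also has a -60.3 kcal/mol reaction energy in electronic energy between the minima at the two ends of the path at ωB97M-V/def2-TZVP//B3LYP-D3(BJ)/def2-SVP in the gas phase.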